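`[CH:1]#[N+:2][S-:9].C[C:4](C)=[N:3]CC#N>>C[C:4]1(C)[S:9][N:2]=[CH:1][N:3]1CC#N`

`N#CC[C:1]#[N+:2][S-:9].C[C:4](C)=[N:3]CC#N>>C[C:4]1(C)[S:9][N:2]=[C:1](CC#N)[N:3]1CC#N`

The two reactions shown share their class: either one, taken from left to right as drawn, is a 1,3-dipolar cycloaddition of a nitrile sulfide to an imine.

The single change between the two reactions lies on C1: the hydrogen member bears a hydrogen atom there, the cyanomethyl member a cyanomethyl group. On the left-hand side of each reaction stand two molecules. One is the nitrile sulfide, an open chain of C1, N2 and S9, with a triple bond between C1 and N2, a formal positive charge on N2 and a formal negative charge on S9. The other is the imine, in which N3 is double-bonded to C4; C4 carries two methyl groups, and N3 carries a cyanomethyl group of its own. On the right-hand side stands one molecule, a five-membered ring running through C1, N2, S9, C4, N3 and back to C1, with the formal charges gone. In both members the new bonds are C1-N3 and S9-C4. No bond is lost outright between the two sides: C1-N2, triple on the left, is double on the right, and N3-C4 drops to a single bond. The group that is changed sits directly on C1, an atom whose bonds change, on both sides of each reaction. In the cyanomethyl member its methylene carbon is the atom bonded to C1, and the cyano group is attached to that methylene carbon.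

What is compared throughout is the electronic reaction energy in the gas phase; lower means further towards the negative; at 1.0 kcal/mol or less apart, two reaction energies are too close to call; at neither level is a structure relaxed again: reactants and products stand as optimised at B3LYP-D3(BJ)/def2-SVP; a reaction energy is, for both members, the difference between the separate, relaxed molecules of the two sides, left-hand side subtracted from right-hand side. At B3LYP/def2-SVP the reaction energy of the hydrogen member is -35.3 kcal/mol and that of the cyanomethyl member -36.9 kcal/mol; the two differ by 1.6 kcal/mol, with the cyanomethyl member the lower. At B3LYP-D3(BJ)/def2-SVP, -43.4 kcal/mol is computed as the reaction energy of the hydrogen member, -48.2 kcal/mol as that of the cyanomethyl member: a difference of 4.8 kcal/mol, and the cyanomethyl member lies lower. The cyanomethyl member's reaction energy less the hydrogen member's equals the energy of an exchange on paper, in which the cyanomethyl member's reaction runs forwards and the hydrogen member's backwards. From B3LYP/def2-SVP to B3LYP-D3(BJ)/def2-SVP, -8.1 kcal/mol is the shift of the hydrogen member's reaction energy and -11.3 kcal/mol that of the cyanomethyl member's; with its sign, the difference is -1.6 kcal/mol before and -4.8 kcal/mol after the change, 3.2 kcal/mol apart. For this class the count runs over 71 pairs, which draw on 58 reactions: a pair's difference changes by a median of 1.6 kcal/mol, against 9.8 kcal/mol for a reaction energy alone, both as sizes; in eight pairs out of ten the change is 2.1 kcal/mol or less; for the 50 pairs that can be ranked at B3LYP/def2-SVP, the ranking at B3LYP-D3(BJ)/def2-SVP is the same in 41, reversed in 2 and too close to call in 7; the pairs counted for the class include this pair. For one more pair from the class, carry the difference at B3LYP/def2-SVP over unchanged; eight times out of ten the difference at B3LYP-D3(BJ)/def2-SVP lies within 2.1 kcal/mol of that; the lower member stays the lower in 41 of 50 pairs that can be ranked; for a single reaction energy the median shift is 9.8 kcal/mol: at least twice a difference's 1.6 kcal/mol; whether either level is right in itself, these counts do not say. Carried over unchanged, this pair's difference would be off by 3.2 kcal/mol, outside the 2.1 kcal/mol allowed; at B3LYP/def2-SVP as at B3LYP-D3(BJ)/def2-SVP, the lower reaction energy belongs to the cyanomethyl member.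

How often such an estimate holds was counted on some computed cases of the class; for further cases it may hold less often.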